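Which bonds have to be made and broken in `CO[C:6](=[CH2:5])[CH-:7][N+:9](C)=[CH2:8]>>CO[C:6]1=[CH:7][N:9](C)[CH2:8][CH2:5]1`? As drawn, from left to right, this step is a 1,5-electrocyclisation of a C-vinyl azomethine ylide. One bond has to be made: C8-C5. Nothing is broken outright, and the other three bonds in play change their order. Which three? C7-C6 rises to a double bond, N9-C8 drops to a single bond, and C6-C5 drops to a single bond.

Now read the reactant with me, and you will find an open chain of five atoms: C5, C6, C7, N9, C8. At one end stands C5, a methylene carbon joined by a double bond to C6. What else does C6 carry? It carries a methoxy group, and its remaining neighbour is C7. C7 bears one hydrogen and the formal negative charge. Next along the chain comes N9, which holds the formal positive charge and carries a methyl group. N9 is joined by a double bond to C8, the methylene carbon at the other end of the chain. The molecule as a whole is neutral.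

Where are the substituents, then? You will find the methoxy group on C6 and the methyl group on N9, while C5 and C8, the two atoms that have to meet, each bear two hydrogens and nothing else.

And what is new in the product? It has a five-membered ring, closed by the C8-C5 bond, with a ring double bond between C6 and C7, and it carries no formal charges. C5 and C8 are now ring methylene carbons, and N9 is a neutral ring nitrogen.

Gas phase, electronic energies, barriers from the reactant at its lowest located minimum; the geometries come from B3LYP-D3(BJ)/def2-SVP. The barrier of this step: 13.2 kcal/mol at B3LYP-D3(BJ)/def2-SVP; 11.5 kcal/mol at ωB97M-V/def2-TZVP; the move, -1.7 kcal/mol. Eight of ten of the 49 steps of its class computed alike show a move between -1.9 kcal/mol and -0.7 kcal/mol, with a median of -1.6 kcal/mol: this step lies inside that span. The barrier at B3LYP-D3(BJ)/def2-SVP with the class's median added came within 0.9 kcal/mol of the barrier at ωB97M-V/def2-TZVP in eight of ten or more of these steps: allow for as much on a next step of the class. This step's own sum, 11.6 kcal/mol, misses its barrier at ωB97M-V/def2-TZVP by 0.1 kcal/mol: within the allowance; taken as it is, the barrier at B3LYP-D3(BJ)/def2-SVP misses that at ωB97M-V/def2-TZVP by 1.7 kcal/mol; this step is one of the 49 steps counted.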